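Student: Can you walk me through this step, `C/[C:1](=[CH:6]/[CH-:8][N+:3](CC#N)=[CH2:5])[CH3:4]>>C[C:1](/[CH:6]=[CH:8]\[N:3](CC#N)[CH3:5])=[CH2:4]`?

Tutor: Let's begin with what the drawing shows. C1 carries an unlabelled methyl group and C4, a second methyl carbon that holds H4, and C1 is double-bonded to C6. C6 is joined to C8, which bears the formal negative charge. C8 sits on N3, which bears the formal positive charge and carries a methylene group with the cyano group on it. N3 is also double-bonded to C5, a methylene end. Read the chain from end to end: C4, C1, C6, C8, N3, C5.

As drawn, from left to right, this step is a [1,6] shift of hydrogen from a methyl group, cis to the dipole on the far carbon of the vinyl group, to the methylene end of a vinyl azomethine ylide, giving an N-methyl-1-aminodiene.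

Compare the two sides of the drawing. H4-C4 breaks and H4-C5 forms. C4-C1 rises to a double bond, and so does C6-C8. C1-C6 drops to a single bond, and so does N3-C5.

Now take the open questions one by one. How long are the two bonds to H4 at the saddle point? The optimised structure has H4-C5 at 1.55 Å and H4-C4 at 1.26 Å at the transition state. For scale, the ends of the path have H4-C4 at 1.12 Å at the reactant end of the path and H4-C5 at 1.11 Å at the product end of the path.

Next we need a measure of bonding: the bond orders are of Wiberg's kind, in the IAO basis and the charges are IAO charges, at B3LYP-D3(BJ)/def2-SVP. How far has each bond to H4 come? H4-C4 has made 33% of its change in bond order at the transition state, and H4-C5 has made 31% of its change in bond order. At the transition state, H4-C4 and H4-C5 are about equally far along.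

What about the chain between them? At the transition state, the calculation has a bond order of 1.25 for C4-C1 at the transition state and a bond order of 1.40 for C6-C8. Beside these stand a bond order of 1.46 for C1-C6 and a bond order of 1.21 for N3-C5.

How much charge does H4 carry on its way across? The computed values are 0.13 e on H4 at the reactant end of the path and 0.14 e on H4 at the transition state.

Where between reactant and product does the saddle point lie? The transition state is early, and the path has a single stage.

That leaves the energy, and a word on how we count it: unless something else is named, barriers are counted from the reactant at its lowest located minimum and given in electronic energy, in the gas phase, at B3LYP-D3(BJ)/def2-TZVP//B3LYP-D3(BJ)/def2-SVP. How high is the climb? The calculation gives an 8.4 kcal/mol barrier in electronic energy above the reactant at its lowest located minimum at B3LYP-D3(BJ)/def2-TZVP//B3LYP-D3(BJ)/def2-SVP in the gas phase.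

Where does the step end? The computed path closes with a reaction energy of -21.6 kcal/mol in electronic energy between the reactant and the product, each at its lowest located minimum at B3LYP-D3(BJ)/def2-TZVP//B3LYP-D3(BJ)/def2-SVP in the gas phase.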